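A: Start with what is drawn. The reactant is `[CH2:7]=[N:5]CC(C)(O)[NH:8][CH3:9]`. One quaternary carbon bears a methyl group, a hydroxyl group, the amine nitrogen N8 and a methylene group. That methylene carries the imine nitrogen N5, which is doubly bonded to the terminal methylene C7. N8 carries H8 and the methyl carbon C9, and H9 is one of the hydrogens on C9.

B: And the product?

A: `[CH2:9]=[N:8]C(C)(O)C[NH:5][CH3:7]`. The two hydrogens have changed sides. N8-H8 breaks and N5-H8 forms. C9-H9 breaks and C7-H9 forms. C9-N8 rises to a double bond, and C7-N5 drops to a single bond. The amine end becomes an imine and the imine end becomes an amine.

B: What would one expect from the structures alone?

A: The forecaster reasoned that the two transfers are unequal in nature. It thought that H8 moves between two nitrogens like a proton and should run ahead along the path. The forecaster pictured H9 as a hydride-like transfer between carbons, and it expected this to be the costly event. The forecaster concluded that the path would look like two stages through a single transition state. It reasoned that an imine and an amine are exchanged for a pair of the same kind, so the transition state should lie midway. The forecaster judged that such a double transfer would be costly with neither acid nor base to help.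

B: Then let us walk the path. What shape do the reacting atoms take at the saddle point?

A: They form a ring of six atoms. Two conventions are needed for what comes next. On energies, barriers are counted from the minimum at the reactant end of the path; unless something else is named they are given in electronic energy, in the gas phase, at B3LYP-D3(BJ)/def2-SVP. On the bonds, charges are IAO charges and bond orders are Wiberg bond orders in the IAO basis.

B: Where do the two hydrogens stand at the start of the stretch?

A: Look at both hydrogens and at their four partner atoms: 1% into the stretch of the path in which the bonds change, the electronic energy at B3LYP-D3(BJ)/def2-SVP in the gas phase stands at 19.2 kcal/mol above the minimum at the reactant end of the path; C7-H9 is 1.94 Å long (bond order 0.05), N5-H8 is 1.93 Å long (0.05), C9-H9 is 1.11 Å long (0.90), N8-H8 is 1.03 Å long (0.85).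

B: Next I would look near the top, at the same four bonds.

A: There, 49% into that stretch the energy stands at 50.6 kcal/mol; C7-H9 is 1.56 Å long (bond order 0.32), N5-H8 is 1.20 Å long (0.53), C9-H9 is 1.28 Å long (0.62), N8-H8 is 1.38 Å long (0.37).

B: Where does the saddle point itself lie?

A: In the calculation, the transition state comes at 51% of the stretch of the path in which the bonds change. As to its position, the blind forecast that the transition state would be central holds: judged by how far the bond changes have come, the transition state is central.

B: How do the four bonds compare at that point?

A: For the bonds to H8 and H9 on the receiving side, at the transition state, C7-H9 is less advanced than N5-H8. For the two bonds to H9, C9-H9 and C7-H9 are about equally far along at the transition state.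

B: And the sequence along the whole path?

A: The blind forecast that N5-H8 would change before C7-H9 along the path has the numbers leaning in its favour: they put N5-H8 ahead, though not by enough on every measure for a firm call.

B: Does the path divide into parts?

A: On the shape of the path, the forecast that the path would run in two stages does not hold: along the path the bonds change in one stage.

B: How high is the top?

A: The path's own summit corresponds to a 50.8 kcal/mol barrier in electronic energy above the minimum at the reactant end of the path at B3LYP-D3(BJ)/def2-SVP in the gas phase. A single-point energy on the same geometries yields a 57.2 kcal/mol barrier in electronic energy above the minimum at the reactant end of the path at ωB97M-V/def2-TZVP//B3LYP-D3(BJ)/def2-SVP in the gas phase.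

B: Which leaves the height that was put forward in advance.

A: For the height, the blind forecast of 42.0 kcal/mol for the barrier in electronic energy above the minimum at the reactant end of the path at B3LYP-D3(BJ)/def2-SVP in the gas phase came out 8.8 kcal/mol too low.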